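`CC(=O)[C:6]#[N+:9][N-:5]C.C[C:1]#[C:4]Br`

Let us put on the board the ring of five atoms in which the bonds change: C6, N9, N5, C4 and C1. Three of these atoms come from `CC(=O)[C:6]#[N+:9][N-:5]C`. C6 carries the acetyl group and is joined to N9 by a triple bond, N9 is joined to N5, and N5 carries a methyl group. The other two atoms come from `C[C:1]#[C:4]Br`: C1 carries a methyl group, C4 carries the bromine, and a triple bond joins them.

As drawn, from left to right, this step is a 1,3-dipolar cycloaddition of a nitrile imine to an alkyne.

Written out whole, with the labels in place, the step is `CC(=O)[C:6]#[N+:9][N-:5]C.C[C:1]#[C:4]Br>>CC(=O)[c:6]1[n:9][n:5](C)[c:4](Br)[c:1]1C`. Let us read the product, `CC(=O)[c:6]1[n:9][n:5](C)[c:4](Br)[c:1]1C`, atom by atom. The acetyl group stays on C6, the methyl group stays on N5, the bromine stays on C4, and the other methyl group stays on C1. Two new bonds close the ring: C6-C1 forms and N5-C4 forms. The bromine-bearing carbon is now bonded to the nitrogen with the methyl group, and the methyl-bearing carbon is bonded to the carbon with the acetyl group. The other three bonds of the ring, N9-N5, C6-N9 and C1-C4, stay between the same atoms.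

We now walk the path from the reactant end toward the product end, with three questions in hand. Where does the transition state lie? How high is it? And do the two new bonds change together, or one after the other?

We need two conventions on the board. Energies are given in electronic energy at B3LYP-D3(BJ)/def2-SVP in the gas phase, unless something else is named, and a barrier is counted from the complex of the two partners. By bond order is meant the Wiberg bond order in the IAO basis, by charge the IAO charge.

Now for the place of the transition state. The transition state lies at 20% of the stretch of the path in which the bonds change. What we look at there are the two gaps across the ring, one between C6 and C1 and one between N5 and C4. 20% into the stretch of the path in which the bonds change, the electronic energy at B3LYP-D3(BJ)/def2-SVP in the gas phase stands at 11.8 kcal/mol above the complex of the two partners; C6-C1 is 2.39 Å long (bond order 0.20), N5-C4 is 2.42 Å long (0.17).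

How high is that? The climb comes out as an 11.8 kcal/mol barrier in electronic energy above the complex of the two partners at B3LYP-D3(BJ)/def2-SVP in the gas phase. Beside it we write a 13.1 kcal/mol barrier in electronic energy above the complex of the two partners at ωB97M-V/def2-TZVP//B3LYP-D3(BJ)/def2-SVP in the gas phase.

Let us stay at this place and compare the two new bonds. C6-C1 and N5-C4 are about equally far along at the transition state. How do we class this transition state? Judged by how far the bond changes have come, the transition state is early.

Then we widen the view to the whole stretch. Does it come in one stage or in several? Along the path the bonds change in one stage. We add two marks to the axis on the board. C6-C1 is half changed at 49% of the stretch of the path in which the bonds change, and N5-C4 is half changed at 57% of that stretch.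

Now we move along to the closing part of the stretch. The same two pairs of atoms are what we look at. 98% into the stretch of the path in which the bonds change, the electronic energy at B3LYP-D3(BJ)/def2-SVP in the gas phase stands at 81.3 kcal/mol below the complex of the two partners; C6-C1 is 1.49 Å long (bond order 1.20), N5-C4 is 1.48 Å long (1.13).

At 98% of that stretch the path is not yet at its end: the energy there lies 28.6 kcal/mol above the minimum at the product end of the path. The calculation gives a -109.9 kcal/mol reaction energy in electronic energy between the minima at the two ends of the path at B3LYP-D3(BJ)/def2-SVP in the gas phase.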